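`N#C[C:9]1=[C:11](C#N)[C@@:2]2(c3cccnc3)[CH:6]=[CH:8][C@@H:3]1[CH2:10][CH2:7]2`

I start with the drawing. C2 is a bridgehead carbon, joined to C11, C6 and C7, and it carries a pyridyl ring. C3 is the other bridgehead, joined to C9, C8 and C10, and it carries one hydrogen. C9 and C11 are doubly bonded to each other, and each of them carries a cyano group. C6 and C8 form the other double bond of the skeleton, and each carries one hydrogen. The third bridge is two methylene groups, C7 and C10.

Here is the step as drawn: `N#C[C:9]1=[C:11](C#N)[C@@:2]2(c3cccnc3)[CH:6]=[CH:8][C@@H:3]1[CH2:10][CH2:7]2>>N#C[c:9]1[c:11](C#N)[c:2](-c2cccnc2)[cH:6][cH:8][cH:3]1.[CH2:10]=[CH2:7]`. I read off the change. Two bonds break, C2-C7 and C3-C10. The two methylene carbons leave as ethene, and C10-C7 rises to a double bond. The ring of C2, C11, C9, C3, C8 and C6 has six atoms, and it remains as a benzene ring with the pyridyl ring and both cyano groups on it. As drawn, from left to right, this step is a retro-Diels-Alder loss of an alkene from a bicyclooctadiene to an arene.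

Now I fix the geometry. The saddle point and the minima on both sides were optimised at B3LYP-D3(BJ)/def2-SVP, in gas phase, and every other level here is a single point on those geometries. So I have three open questions. What does each other level do to this barrier? How high is the barrier at each level? What is the reaction energy at each level?

I settle the convention before any energy. Barriers are counted from the reactant at its lowest located minimum; unless something else is named they are given in electronic energy, in the gas phase, at B3LYP-D3(BJ)/def2-SVP.

I take the shifts one level at a time, and I begin with the same functional on another basis set. Going from B3LYP-D3(BJ)/def2-SVP to B3LYP-D3(BJ)/6-31G(d)//B3LYP-D3(BJ)/def2-SVP, in electronic energy in the gas phase, moves the barrier, counted from the reactant at its lowest located minimum, by 0.4 kcal/mol, which counts as about the same. Now I change the functional. Going from B3LYP-D3(BJ)/def2-SVP to M06-2X/6-311+G(d,p)//B3LYP-D3(BJ)/def2-SVP, in electronic energy in the gas phase, raises the barrier, counted from the reactant at its lowest located minimum, by 4.1 kcal/mol. I keep that functional and change the basis set. Going from B3LYP-D3(BJ)/def2-SVP to M06-2X/6-31G(d)//B3LYP-D3(BJ)/def2-SVP, in electronic energy in the gas phase, raises the barrier, counted from the reactant at its lowest located minimum, by 5.4 kcal/mol. Another functional comes next. Going from B3LYP-D3(BJ)/def2-SVP to PBE0-D3(BJ)/def2-TZVP//B3LYP-D3(BJ)/def2-SVP, in electronic energy in the gas phase, raises the barrier, counted from the reactant at its lowest located minimum, by 4.0 kcal/mol. One level remains. Going from B3LYP-D3(BJ)/def2-SVP to ωB97X-D/6-311+G(d,p)//B3LYP-D3(BJ)/def2-SVP, in electronic energy in the gas phase, raises the barrier, counted from the reactant at its lowest located minimum, by 7.4 kcal/mol.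

With the shifts done, I write down the barriers themselves, starting at the geometry's own level. On the geometries optimised at B3LYP-D3(BJ)/def2-SVP, the saddle point's and those of the minima on both sides, the barrier in electronic energy above the reactant at its lowest located minimum in the gas phase comes to 28.0 kcal/mol at B3LYP-D3(BJ)/def2-SVP, 27.6 kcal/mol at B3LYP-D3(BJ)/6-31G(d), 32.1 kcal/mol at M06-2X/6-311+G(d,p), 33.4 kcal/mol at M06-2X/6-31G(d), 32.0 kcal/mol at PBE0-D3(BJ)/def2-TZVP and 35.4 kcal/mol at ωB97X-D/6-311+G(d,p).

Now the reaction energies, in the same order. I start with a reaction energy in electronic energy between the separate, relaxed molecules of the two sides at B3LYP-D3(BJ)/def2-SVP in the gas phase that comes to -0.9 kcal/mol. Next I note a reaction energy in electronic energy between the separate, relaxed molecules of the two sides at B3LYP-D3(BJ)/6-31G(d)//B3LYP-D3(BJ)/def2-SVP in the gas phase that comes to -1.1 kcal/mol. The third entry is a reaction energy in electronic energy between the separate, relaxed molecules of the two sides at M06-2X/6-311+G(d,p)//B3LYP-D3(BJ)/def2-SVP in the gas phase that comes to 2.1 kcal/mol. Then I have a reaction energy in electronic energy between the separate, relaxed molecules of the two sides at M06-2X/6-31G(d)//B3LYP-D3(BJ)/def2-SVP in the gas phase that comes to 4.1 kcal/mol. After that comes a reaction energy in electronic energy between the separate, relaxed molecules of the two sides at PBE0-D3(BJ)/def2-TZVP//B3LYP-D3(BJ)/def2-SVP in the gas phase that comes to 4.6 kcal/mol. I close with a reaction energy in electronic energy between the separate, relaxed molecules of the two sides at ωB97X-D/6-311+G(d,p)//B3LYP-D3(BJ)/def2-SVP in the gas phase that comes to 3.0 kcal/mol.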